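Let us write the step on the board: `c1cc(-c2ccncc2)[c:3]([N:7]=[N+:4]=[N-:2])[n:8]c1>>c1cc(-c2ccncc2)[c:3]2[n:7][n:4][n:2][n:8]2c1`. One bond has to be made, N8-N2, from the ring nitrogen N8 to the terminal azide nitrogen N2, and no bond is drawn as breaking. C3-N7 gains double-bond character, and N7-N4 loses it. N8 is bonded to C3 in the pyridine ring, and N7 hangs on C3, so we can walk the chain: C3, N7, N4, N2, and back to N8. The new ring on the right has five atoms, and it shares the C3-N8 edge with the six-membered ring. On the left N4 carries a formal plus and N2 a formal minus; on the right we draw neither charge. The second pyridine ring, on the carbon next to C3, holds no labelled atom.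

As drawn, from left to right, this step is an azide-tetrazole ring closure.

We have two things to ask. How high is the saddle point between these structures, and where does the right-hand side stand against the left? And how far do those numbers differ from one level to another, on the same structures?

The saddle point and the minima on both sides are optimised at B3LYP-D3(BJ)/def2-SVP; every other level we write up is a single point on those geometries. Barriers are counted from the reactant at its lowest located minimum; unless something else is named they are given in electronic energy, in the gas phase, at B3LYP-D3(BJ)/def2-SVP.

We start with the level of the geometries themselves. The calculation has a barrier in electronic energy above the reactant at its lowest located minimum at B3LYP-D3(BJ)/def2-SVP in the gas phase that comes to 19.6 kcal/mol. Next to it on the board goes a reaction energy of -0.9 kcal/mol in electronic energy between the separate, relaxed molecules of the two sides at B3LYP-D3(BJ)/def2-SVP in the gas phase.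

Now we open a new column, keeping the same basis set. Here we write a barrier in electronic energy above the reactant at its lowest located minimum at B3LYP/def2-SVP//B3LYP-D3(BJ)/def2-SVP in the gas phase that comes to 20.2 kcal/mol. Beneath it stands a reaction energy of -0.3 kcal/mol in electronic energy between the separate, relaxed molecules of the two sides at B3LYP/def2-SVP//B3LYP-D3(BJ)/def2-SVP in the gas phase. Which way does the shift go, and by how much? Going from B3LYP-D3(BJ)/def2-SVP to B3LYP/def2-SVP//B3LYP-D3(BJ)/def2-SVP, in electronic energy in the gas phase, moves the barrier, counted from the reactant at its lowest located minimum, by 0.6 kcal/mol, which counts as about the same.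

Two levels remain, and we take them one basis set after the other. The first column holds a barrier in electronic energy above the reactant at its lowest located minimum at M06-2X/6-31G(d)//B3LYP-D3(BJ)/def2-SVP in the gas phase that comes to 20.6 kcal/mol. Under it we put a reaction energy of -6.4 kcal/mol in electronic energy between the separate, relaxed molecules of the two sides at M06-2X/6-31G(d)//B3LYP-D3(BJ)/def2-SVP in the gas phase. The last column opens with a barrier in electronic energy above the reactant at its lowest located minimum at M06-2X/6-311+G(d,p)//B3LYP-D3(BJ)/def2-SVP in the gas phase that comes to 22.1 kcal/mol. Its second entry is a reaction energy of -3.4 kcal/mol in electronic energy between the separate, relaxed molecules of the two sides at M06-2X/6-311+G(d,p)//B3LYP-D3(BJ)/def2-SVP in the gas phase. What is the shift for this last column, against the level of the geometries? Going from B3LYP-D3(BJ)/def2-SVP to M06-2X/6-311+G(d,p)//B3LYP-D3(BJ)/def2-SVP, in electronic energy in the gas phase, raises the barrier, counted from the reactant at its lowest located minimum, by 2.5 kcal/mol.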